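The reactant `CC(=O)[C:5]1=[CH:9][CH2:4]O[CH2:1]1` is drawn as a five-membered ring with one oxygen and one carbon-carbon double bond. An acetyl group stands on C5, at one end of that double bond, and C9, at the other end, carries a hydrogen. Both neighbours of the ring oxygen, C1 and C4, are methylene carbons. C1 is joined to C5, and C4 is joined to C9.

What has to change in this step? H4-C4 breaks, C1-H1 breaks, and H4-H1 forms, so the two hydrogens leave as one molecule, `[H][H]`. In the ring, C4-C9 rises to a double bond, C5-C1 rises to a double bond, and C9-C5 drops to a single bond. What remains is `CC(=O)[c:5]1[cH:9][cH:4]o[cH:1]1`, with the acetyl group still on C5.

Where do the geometries come from? The saddle point and the minima on both sides were optimised at B3LYP-D3(BJ)/def2-SVP in gas phase. Every other level in this account is a single point on those geometries.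

How high is the barrier at the geometry's own level? What follows is electronic energy at B3LYP-D3(BJ)/def2-SVP in the gas phase wherever nothing else is named, with each barrier counted from the reactant at its lowest located minimum. The loss of H4 and H1 from the ring faces a barrier in electronic energy above the reactant at its lowest located minimum at B3LYP-D3(BJ)/def2-SVP in the gas phase that comes to 50.9 kcal/mol.

What do the other levels give for this saddle point? Keep the basis set and take the next level, and the step has a barrier in electronic energy above the reactant at its lowest located minimum at B3LYP/def2-SVP//B3LYP-D3(BJ)/def2-SVP in the gas phase that comes to 52.1 kcal/mol. Change the basis set as well, and the step has a barrier in electronic energy above the reactant at its lowest located minimum at B3LYP/6-31G(d)//B3LYP-D3(BJ)/def2-SVP in the gas phase that comes to 55.6 kcal/mol.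

Now the two sides of the step, each taken as relaxed molecules. At the geometry's own level, the change from `CC(=O)C1=CCOC1` to `CC(=O)c1ccoc1` and `[H][H]` carries a reaction energy of 12.3 kcal/mol in electronic energy between the separate, relaxed molecules of the two sides at B3LYP-D3(BJ)/def2-SVP in the gas phase. Keeping the basis set, the next level gives a reaction energy of 10.9 kcal/mol in electronic energy between the separate, relaxed molecules of the two sides at B3LYP/def2-SVP//B3LYP-D3(BJ)/def2-SVP in the gas phase. With the other basis set, the entry is a reaction energy of 12.4 kcal/mol in electronic energy between the separate, relaxed molecules of the two sides at B3LYP/6-31G(d)//B3LYP-D3(BJ)/def2-SVP in the gas phase.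

How far does each barrier stand from the one at the geometry's own level? Set against B3LYP-D3(BJ)/def2-SVP, B3LYP/def2-SVP//B3LYP-D3(BJ)/def2-SVP raises the barrier, counted from the reactant at its lowest located minimum, by 1.2 kcal/mol, both in electronic energy in the gas phase. Then the other basis set: set against B3LYP-D3(BJ)/def2-SVP, B3LYP/6-31G(d)//B3LYP-D3(BJ)/def2-SVP raises the barrier, counted from the reactant at its lowest located minimum, by 4.7 kcal/mol, both in electronic energy in the gas phase (this shift includes the effect of dropping the dispersion correction).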